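I read the drawing: `CC(=O)N[C:8](CCC/[CH:4]=[CH:1]/[CH:5]=[CH2:3])=[CH2:6]>>CC(=O)N[C@@:8]12CCC[C@H:4]1[CH:1]=[CH:5][CH2:3][CH2:6]2`. An acetamido nitrogen sits on C8. C8 also carries the methylene end C6 through a double bond. Three methylene groups tie C8 to C4. From C4 runs a chain of four carbons, C4, C1, C5 and C3, with double bonds at C4-C1 and C5-C3, and C3 is a bare methylene end. I compare the two sides. C3-C6 forms and C4-C8 forms. C5-C1 rises to a double bond. C3-C5, C1-C4 and C6-C8 each drop to a single bond. The product has a six-membered ring fused to a five-membered ring, with the amide nitrogen on a fusion carbon. As drawn, from left to right, this step is an intramolecular Diels-Alder reaction. The transition state here has the trans shape.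

The forecaster judged the pairing mismatched. It thought a nitrogen donor on the alkene and an unactivated diene would offer little stabilisation. It reasoned that the barrier should stand above that of an acceptor-activated partner. It expected the trans arrangement on so short a tether to cost extra energy. For the overall step, the forecaster reasoned that trading two pi bonds for two sigma bonds should release a lot of energy. It expected the trans ring fusion and the lost conjugation of the nitrogen to take some of that back.

Now I need an energy. The level is ωB97M-V/def2-TZVP//B3LYP-D3(BJ)/def2-SVP in the gas phase and the energies are given in electronic energy, unless something else is named; a barrier is counted from the reactant at its lowest located minimum. The calculation finds a 29.1 kcal/mol barrier in electronic energy above the reactant at its lowest located minimum at ωB97M-V/def2-TZVP//B3LYP-D3(BJ)/def2-SVP in the gas phase. The blind forecast of 28.0 kcal/mol for the barrier in electronic energy above the reactant at its lowest located minimum at ωB97M-V/def2-TZVP//B3LYP-D3(BJ)/def2-SVP in the gas phase lies 1.1 kcal/mol under the calculated value and counts as a hit.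

I go through the kinds of energy, one at a time. With zero-point energy I have a 29.9 kcal/mol barrier in electronic energy with zero-point energy above the reactant at its lowest located minimum at ωB97M-V/def2-TZVP//B3LYP-D3(BJ)/def2-SVP in the gas phase. Enthalpy comes next, with a 28.5 kcal/mol barrier in enthalpy above the reactant at its lowest located minimum at ωB97M-V/def2-TZVP//B3LYP-D3(BJ)/def2-SVP in the gas phase. For free energy I take a 33.4 kcal/mol barrier in free energy (harmonic, 1 atm) above the reactant at its lowest located minimum at ωB97M-V/def2-TZVP//B3LYP-D3(BJ)/def2-SVP in the gas phase. Treating the low modes after Grimme, I get a 32.2 kcal/mol barrier in free energy (low modes after Grimme, 1 atm) above the reactant at its lowest located minimum at ωB97M-V/def2-TZVP//B3LYP-D3(BJ)/def2-SVP in the gas phase. The standard state of a free energy for a dissolved species is the reference concentration at which that free energy is quoted. Switching the state, I write a 33.4 kcal/mol barrier in free energy (harmonic, 1 M) above the reactant at its lowest located minimum at ωB97M-V/def2-TZVP//B3LYP-D3(BJ)/def2-SVP in the gas phase. Keeping that state and the low-mode treatment, I have a 32.2 kcal/mol barrier in free energy (low modes after Grimme, 1 M) above the reactant at its lowest located minimum at ωB97M-V/def2-TZVP//B3LYP-D3(BJ)/def2-SVP in the gas phase.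

Now I keep the geometries and change the method. On the geometries optimised at B3LYP-D3(BJ)/def2-SVP, the saddle point's and those of the minima on both sides, the barrier in electronic energy above the reactant at its lowest located minimum in the gas phase comes to 24.0 kcal/mol at B3LYP-D3(BJ)/def2-SVP, 26.6 kcal/mol at M06-2X/6-31G(d), 29.6 kcal/mol at ωB97X-D/6-311+G(d,p) and 29.1 kcal/mol at ωB97M-V/def2-TZVP. I note one shift: in electronic energy in the gas phase, the change from B3LYP-D3(BJ)/def2-SVP to M06-2X/6-31G(d)//B3LYP-D3(BJ)/def2-SVP raises the barrier, counted from the reactant at its lowest located minimum, by 2.6 kcal/mol. I note the other: in electronic energy in the gas phase, the change from B3LYP-D3(BJ)/def2-SVP to ωB97X-D/6-311+G(d,p)//B3LYP-D3(BJ)/def2-SVP raises the barrier, counted from the reactant at its lowest located minimum, by 5.6 kcal/mol.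

Last I surround the molecule with a continuum. Going from the gas phase to a conductor-like polarizable continuum model of acetonitrile at B3LYP-D3(BJ)/def2-SVP, in electronic energy, moves the barrier, counted from the reactant at its lowest located minimum, by 0.4 kcal/mol, which counts as about the same, and going from the gas phase to the SMD (solvation model based on density) continuum model of acetonitrile at B3LYP-D3(BJ)/def2-SVP, in electronic energy, moves the barrier, counted from the reactant at its lowest located minimum, by 0.2 kcal/mol, which counts as about the same. I repeat this with the second solvent: going from the gas phase to a conductor-like polarizable continuum model of toluene at B3LYP-D3(BJ)/def2-SVP, in electronic energy, moves the barrier, counted from the reactant at its lowest located minimum, by 0.3 kcal/mol, which counts as about the same, and going from the gas phase to the SMD (solvation model based on density) continuum model of toluene at B3LYP-D3(BJ)/def2-SVP, in electronic energy, moves the barrier, counted from the reactant at its lowest located minimum, by 0.1 kcal/mol, which counts as about the same.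

Where does the step lead? The step ends with a -36.1 kcal/mol reaction energy in electronic energy between the minima at the two ends of the path at ωB97M-V/def2-TZVP//B3LYP-D3(BJ)/def2-SVP in the gas phase. I also find a -30.1 kcal/mol reaction energy in electronic energy between the minima at the two ends of the path at B3LYP-D3(BJ)/def2-SVP in the gas phase. I then write a -35.2 kcal/mol reaction energy in electronic energy between the separate, relaxed molecules of the two sides at ωB97M-V/def2-TZVP//B3LYP-D3(BJ)/def2-SVP in the gas phase. The blind forecast of -30.0 kcal/mol for the reaction energy in electronic energy between the separate, relaxed molecules of the two sides at ωB97M-V/def2-TZVP//B3LYP-D3(BJ)/def2-SVP in the gas phase lies 5.2 kcal/mol over the calculated value.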